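I begin at the reactant end of the path, with the structures as drawn. The reaction is `FC(F)(F)[C:9]#[N+:7][CH-:4][C:10]1=[C:8]([CH3:2])CCC1>>FC(F)(F)/[CH:9]=[N:7]/[CH:4]=[C:10]1/CCC[C:8]1=[CH2:2]`.

I read the left side. The ring as drawn has five carbon atoms. Two of them are C10 and C8, joined by a double bond. C8 carries a methyl group, whose carbon is C2. One of its hydrogens is H2. C10 carries C4, a carbon with one hydrogen and a formal minus. C4 is bonded to N7, which has a formal plus. N7 is triply bonded to C9, and C9 bears the trifluoromethyl group.

Now the right side. C9 holds the former H2 and is doubly bonded to N7. C4 is doubly bonded to C10. C8 is doubly bonded to C2, a methylene end. The ring stays whole.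

As drawn, from left to right, this step is a [1,6] shift of hydrogen from a methyl group, cis to the dipole on the far carbon of the vinyl group, to the nitrile carbon of a C-vinyl nitrile ylide, giving a 2-azatriene.

I write down what must happen. H2-C9 forms. H2-C2 breaks. C2-C8 rises to a double bond. C10-C4 rises to a double bond. C8-C10 drops to a single bond. Three things stay open for me: where the transition state lies, how high the barrier is, and how much energy separates the two minima.

I fix my terms now. Unless something else is named, an energy here is an electronic energy at B3LYP-D3(BJ)/def2-SVP in the gas phase and a barrier is counted from the minimum at the reactant end of the path. The charges are IAO charges and the bond orders are of Wiberg's kind, in the IAO basis.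

I take H2-C9 and H2-C2 as my two gauges. In the calculation, the point at 27% of the stretch of the path in which the bonds change has an electronic energy at B3LYP-D3(BJ)/def2-SVP in the gas phase of 8.4 kcal/mol above the minimum at the reactant end of the path, with 1.90 Å for H2-C9 (bond order 0.09), 1.12 Å for H2-C2 (0.86).

Where does the transition state lie? 61% of the stretch of the path in which the bonds change lies before the transition state.

What do H2-C9 and H2-C2 look like at the top of the path? The point at 61% of the stretch of the path in which the bonds change has an electronic energy at B3LYP-D3(BJ)/def2-SVP in the gas phase of 13.6 kcal/mol above the minimum at the reactant end of the path, with 1.41 Å for H2-C9 (bond order 0.40), 1.31 Å for H2-C2 (0.52).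

How high is the barrier? The climb comes out as a 13.6 kcal/mol barrier above the minimum at the reactant end of the path, in electronic energy at B3LYP-D3(BJ)/def2-SVP in the gas phase, next to a 17.1 kcal/mol barrier above the minimum at the reactant end of the path, in electronic energy at ωB97M-V/def2-TZVP//B3LYP-D3(BJ)/def2-SVP in the gas phase.

Is this transition state early, central or late? Early or late is judged here by the bond orders: on average the two forming and breaking bonds have come 44% of their way at the transition state (early under 40%, late over 60%), which makes it central; the place on the way, in per cent of the stretch, is a second measure.

Along the path the bonds change in one stage.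

I read H2-C9 and H2-C2 once more, on the descent. In the computed path, the point at 98% of the stretch of the path in which the bonds change has an electronic energy at B3LYP-D3(BJ)/def2-SVP in the gas phase of 0.6 kcal/mol below the minimum at the reactant end of the path, with 1.10 Å for H2-C9 (bond order 0.86), 2.00 Å for H2-C2 (0.05).

At 98% of that stretch the path is not yet at its end: the energy there lies 15.4 kcal/mol above the minimum at the product end of the path.

The calculation gives a reaction energy of -16.0 kcal/mol between the minima at the two ends of the path, in electronic energy at B3LYP-D3(BJ)/def2-SVP in the gas phase.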